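How high are the barriers of the four rival paths that lead from `C=C[C@@H](CC(=C)Cl)OC` to its rearranged alkenes, and what goes with the barrier among them?

The reaction as drawn is `CO[C@@H:5]([CH:7]=[CH2:4])[CH2:1][C:2](Cl)=[CH2:3]>>CO/[CH:5]=[CH:7]/[CH2:4][CH2:3][C:2](Cl)=[CH2:1]`. C5 carries the methoxy group and a hydrogen, and it links two arms. One arm is the vinyl group, with C7 on C5 and the methylene end C4 beyond it. The other arm begins with the methylene carbon C1, joined to C2, which bears the chlorine and is doubly bonded to the methylene end C3. The atoms C4, C7, C5, C1, C2 and C3 therefore make a chain with a double bond at each end. The bond that must break, C5-C1, has the methoxy group on one of its carbons. The bond that must form, C4-C3, joins the two methylene ends. In the same step, C7-C5 rises to a double bond and C1-C2 rises to a double bond, while C4-C7 drops to a single bond and C2-C3 drops to a single bond. The chlorine stays on C2 and the methoxy group stays on C5.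

Where, then, is the fork? All four paths make and break the same bonds, and in all four the reacting atoms form a ring of six atoms at the transition state. They part by two features: the ring is a boat or a chair, and the new alkene between C5 and C7 comes out as E, `C=C(Cl)CC/C=C/OC`, or as Z, `C=C(Cl)CC/C=C\OC`. This gives the boat E-alkene path, the chair E-alkene path, the chair Z-alkene path and the boat Z-alkene path.

Throughout, the bond orders are of Wiberg's kind, in the IAO basis, at B3LYP-D3(BJ)/def2-SVP. How far has each path come at its saddle point, how high is each barrier, and which quantities go with the barrier?

Take the boat E-alkene path: C5-C1 stands at 58% of its change in bond order at the transition state of the boat E-alkene path, and the two forming and breaking bonds have made 47% of their change in bond order on average. Take the chair E-alkene path: C5-C1 stands at 50% of its change in bond order at the transition state of the chair E-alkene path, and the two forming and breaking bonds have made 46% of their change in bond order on average. Take the chair Z-alkene path: C5-C1 stands at 54% of its change in bond order at the transition state of the chair Z-alkene path, and the two forming and breaking bonds have made 48% of their change in bond order on average. Take the boat Z-alkene path: C5-C1 stands at 60% of its change in bond order at the transition state of the boat Z-alkene path, and the two forming and breaking bonds have made 47% of their change in bond order on average. At the transition state of the boat Z-alkene path, C5-C1 is further along than C4-C3.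

Now the energies, for which unless something else is named, an energy here is an electronic energy at ωB97M-V/def2-TZVP on geometries from B3LYP-D3(BJ)/def2-SVP in the gas phase and a barrier is counted from the reactant at its lowest located minimum. Across the four paths, in rising order of the barrier in electronic energy above the reactant at its lowest located minimum at ωB97M-V/def2-TZVP//B3LYP-D3(BJ)/def2-SVP in the gas phase: the chair E-alkene path, 37.0 kcal/mol; the chair Z-alkene path, 38.1 kcal/mol; the boat E-alkene path, 42.8 kcal/mol; the boat Z-alkene path, 44.0 kcal/mol.

For the alkene geometry on the two chair paths, the chair E-alkene path is favoured over the chair Z-alkene path, of the paths computed. In the calculation, the barrier in electronic energy above the reactant at its lowest located minimum at ωB97M-V/def2-TZVP//B3LYP-D3(BJ)/def2-SVP in the gas phase of the chair Z-alkene path lies 1.1 kcal/mol above that of the chair E-alkene path. For the two shapes on the E-alkene side, the barrier in electronic energy above the reactant at its lowest located minimum at ωB97M-V/def2-TZVP//B3LYP-D3(BJ)/def2-SVP in the gas phase of the chair E-alkene path lies 5.8 kcal/mol below that of the boat E-alkene path.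

Where does each transition state stand along its path? The transition state is central in all four paths. How evenly do the two bonds move? In rising order of the synchronicity at the transition state: the boat Z-alkene path, 0.74, and the boat E-alkene path, 0.75, about the same; the chair Z-alkene path, 0.88, and the chair E-alkene path, 0.90, about the same.

What do the products contribute? In rising order of the reaction energy in electronic energy between the reactant and the product, each at its lowest located minimum at ωB97M-V/def2-TZVP//B3LYP-D3(BJ)/def2-SVP in the gas phase: the boat E-alkene path, -3.5 kcal/mol, and the chair E-alkene path, -3.5 kcal/mol, about the same; the chair Z-alkene path, -2.2 kcal/mol, and the boat Z-alkene path, -1.9 kcal/mol, about the same. Does the reaction energy go along with the barrier here?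

Among the four paths, in three of the four pairs that differ in both, the lower barrier in electronic energy above the reactant at its lowest located minimum at ωB97M-V/def2-TZVP//B3LYP-D3(BJ)/def2-SVP in the gas phase goes with the lower reaction energy between the reactant and the product, each at its lowest located minimum, in the other one with the higher; in two further pairs the barrier differs though the reaction energy does not.

How far has C4-C3 come at each transition state? In rising order of the share of its change in bond order that C4-C3 has made at the transition state: the boat E-alkene path, 35%, and the boat Z-alkene path, 35%, about the same; the chair E-alkene path, 42%, and the chair Z-alkene path, 42%, about the same. Does that share go along with the barrier?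

Among the four paths, in every pair that differs in both, the lower barrier in electronic energy above the reactant at its lowest located minimum at ωB97M-V/def2-TZVP//B3LYP-D3(BJ)/def2-SVP in the gas phase goes with the larger share of its change in bond order that C4-C3 has made at the transition state; in two further pairs the barrier differs though that share does not.

Does the share of C5-C1 go along with the barrier?

Among the four paths, in every pair that differs in both, the lower barrier in electronic energy above the reactant at its lowest located minimum at ωB97M-V/def2-TZVP//B3LYP-D3(BJ)/def2-SVP in the gas phase goes with the smaller share of its change in bond order that C5-C1 has made at the transition state; in three further pairs the barrier differs though that share does not.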